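Student: How does the hydroxyl group in `N[C@@H](O)CC=O` end up on the aldehyde carbon, and where along the way does the chain come apart?

Tutor: Start with what the drawing shows. In `N[C@@H:3]([OH:1])[CH2:5][CH:6]=O` the carbon C3 carries three things besides its hydrogen: an amino group, the hydroxyl oxygen O1, and the methylene carbon C5. C5 in turn is joined to C6, the carbon of the aldehyde group. The products are `N[CH:3]=[CH2:5]` and `O=[CH:6][OH:1]`. Comparing the two sides gives the bookkeeping. C3-O1 breaks. C5-C6 breaks. C6-O1 forms. C3-C5 rises to a double bond. The atoms O1, C3, C5 and C6 make up a ring of four atoms at the transition state.

Now for what one would expect from the structures alone. The forecaster reasoned that the lone pair of the amino group could push toward C3 as O1 leaves, so that the loss of C3-O1 should be the easiest motion and should come before the loss of C5-C6. It thought that O1 would then add to the aldehyde carbon, and that only afterwards would the carbon-carbon bond let go. The forecaster pictured a single transition state on a path that would run in two stages, with the oxygen migration expected in one stage and the cutting of the chain expected in the other. The transition state was expected to be central, with O1 somewhere between its two carbons. On the barrier, the forecaster argued that the amino push should help, but that the four-membered arrangement and the carbon-carbon cleavage should be costly.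

Two conventions before we walk the path. For the bonds, by bond order is meant the Wiberg bond order in the IAO basis. For the heights, energies are given in electronic energy at B3LYP-D3(BJ)/def2-SVP in the gas phase, unless something else is named, and a barrier is counted from the minimum at the reactant end of the path.

The place to look at is the top of the path, and there the question is where O1 stands between C3 and C6. The calculation gives it so: 42% into the stretch of the path in which the bonds change, the electronic energy at B3LYP-D3(BJ)/def2-SVP in the gas phase stands at 43.3 kcal/mol above the minimum at the reactant end of the path; C6-O1 is 1.68 Å long (bond order 0.57), C5-C6 is 1.63 Å long (0.79), C3-O1 is 2.08 Å long (0.28). This is the saddle point itself, and the calculation gives a 43.3 kcal/mol barrier in electronic energy above the minimum at the reactant end of the path at B3LYP-D3(BJ)/def2-SVP in the gas phase. A single-point energy on the same geometry gives a 46.5 kcal/mol barrier in electronic energy above the minimum at the reactant end of the path at ωB97M-V/def2-TZVP//B3LYP-D3(BJ)/def2-SVP in the gas phase. On the height, the blind forecast of 38.0 kcal/mol for the barrier in electronic energy above the minimum at the reactant end of the path at B3LYP-D3(BJ)/def2-SVP in the gas phase came out 5.3 kcal/mol too low. On the location of the saddle point, the blind forecast that the transition state would be central holds: judged by how far the bond changes have come, the transition state is central.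

Beyond the top, keep your eye on the chain, on the link between the methylene carbon and the former aldehyde carbon, and on what remains between O1 and its old partner. According to the calculation, 75% into the stretch of the path in which the bonds change, the electronic energy at B3LYP-D3(BJ)/def2-SVP in the gas phase stands at 25.8 kcal/mol above the minimum at the reactant end of the path; C6-O1 is 1.42 Å long (bond order 0.92), C5-C6 is 2.08 Å long (0.27), C3-O1 is 2.46 Å long (0.02).

That leaves the two questions about timing. For the two bonds that break, the blind forecast that C3-O1 would change before C5-C6 along the path holds: along the path C5-C6 lags behind C3-O1. For the new bond and the chain, the calculation finds that along the path C6-O1 changes before C5-C6. As to how the path is divided, the blind forecast that the path would run in two stages does not hold: along the path the bonds change in one stage.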